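Which carbons in this step give up hydrogen, which take it up, and what sits on or beside them?

Let us start from the drawing and the groups on and next to the reacting atoms: `CC(=O)[C:10]1=[CH:2][CH2:11][CH2:3][CH:1]=[C:7]1C.N#C/[CH:8]=[CH:12]\C#N>>CC(=O)[c:10]1[cH:2][cH:11][cH:3][cH:1][c:7]1C.N#C[CH2:8][CH2:12]C#N`. The step drawn here, read from left to right, is a transfer of two hydrogens from a dihydroarene to an alkene, drawn as one step.

The left side holds two molecules. The ring compound has a six-membered carbon ring with two double bonds and two methylene carbons. Those methylene carbons are C11 and C3, and they are bonded to each other. H11 sits on C11 and H3 sits on C3. C11 is also bonded to C2, and C3 to C1; C2 and C1 are alkene carbons with one hydrogen each. C2 is double-bonded to C10, which carries the acetyl group, and C1 is double-bonded to C7, which carries the methyl group. A single bond joins C10 to C7 and closes the ring. The other molecule is the alkene: C8 and C12 are joined by a double bond, and each has one hydrogen and one cyano group.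

The right side also holds two molecules. One is a benzene ring with an acetyl group and, on the neighbouring carbon, a methyl group. The other is a saturated chain in which C8 and C12 are methylene carbons, each with its cyano group.

H11 passes from C11 to C8, and H3 passes from C3 to C12. The new bonds are H11-C8 and H3-C12; the bonds that are gone are H11-C11 and C3-H3. C8-C12 drops to a single bond. C11-C3, C11-C2, C3-C1 and C7-C10 gain double-bond character in the benzene ring.

All energies are electronic energies in the gas phase; the two levels differ in how the energy is computed, not in the structures: the geometries are those of B3LYP-D3(BJ)/def2-SVP; reaction energies are differences between the separate, relaxed molecules of the two sides. This step's reaction energy reads -39.8 kcal/mol at M06-2X/def2-TZVP and -39.2 kcal/mol at ωB97M-V/def2-TZVP; the shift is +0.6 kcal/mol. In this class, with 42 steps counted, the same change of level shifts the reaction energy by +0.6 kcal/mol in the median, by +0.4 kcal/mol to +0.8 kcal/mol in eight of ten; this step, one of those counted, lies inside that span. With a further step of this class in hand, the class's rule gives that step's reaction energy at ωB97M-V/def2-TZVP as the one at M06-2X/def2-TZVP plus 0.6 kcal/mol; 0.2 kcal/mol is the margin, that span's farthest reach from its median; that margin is on the change of level alone. On this step -39.8 kcal/mol plus 0.6 kcal/mol gives -39.2 kcal/mol, which is the value computed at ωB97M-V/def2-TZVP to the tenth.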